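Two bonds are at stake in `O=[N+]([O-])c1ccc(/[CH:8]=[CH:6]/[CH2:9][SiH3:7])cc1>>O=[N+]([O-])c1ccc([C@H:8]([CH:6]=[CH2:9])[SiH3:7])cc1`: Si7-C8 forms and Si7-C9 breaks. As drawn, from left to right, this step is a 1,3-silyl shift of an allylsilane. Let's read the drawing slowly, colleagues. In the reactant the silyl group hangs on C9, a methylene carbon, and C8 carries the nitrophenyl ring and stands in a double bond to C6. C6 links the two ends. The silyl group has to travel from C9 to C8, across C6. Then C6-C8 drops to a single bond and C9-C6 rises to a double bond. C8 ends up bearing the ring, the silyl group, a hydrogen and the new vinyl group, and the product is drawn as one configuration at that carbon.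

So we have one saddle point between two minima, and we put our questions on the board. How high does that saddle point stand? When we say "the barrier", which number do we mean? Does it move if we keep the structures and change the method for the energy? Does it move if we surround the molecule with a continuum? And what reaction energy closes the path?

Let's fix our convention: the level is ωB97M-V/def2-TZVP//B3LYP-D3(BJ)/def2-SVP in the gas phase and the energies are given in electronic energy, unless something else is named; a barrier is counted from the reactant at its lowest located minimum. On that footing the calculation arrives at a barrier in electronic energy above the reactant at its lowest located minimum at ωB97M-V/def2-TZVP//B3LYP-D3(BJ)/def2-SVP in the gas phase that comes to 46.5 kcal/mol.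

That is one number for this saddle point, and we can now set others beside it. Keeping the structures of the saddle point and of the minima on both sides as B3LYP-D3(BJ)/def2-SVP gave them, the barrier in electronic energy above the reactant at its lowest located minimum in the gas phase is 46.6 kcal/mol at B3LYP-D3(BJ)/def2-SVP, 48.9 kcal/mol at ωB97X-D/def2-SVP, 47.1 kcal/mol at ωB97X-D/def2-TZVP and 46.5 kcal/mol at ωB97M-V/def2-TZVP. Now we take the level that produced the geometries as our reference. In electronic energy in the gas phase, the change from B3LYP-D3(BJ)/def2-SVP to ωB97X-D/def2-SVP//B3LYP-D3(BJ)/def2-SVP raises the barrier, counted from the reactant at its lowest located minimum, by 2.3 kcal/mol. With the other reference comparison, in electronic energy in the gas phase, the change from B3LYP-D3(BJ)/def2-SVP to ωB97X-D/def2-TZVP//B3LYP-D3(BJ)/def2-SVP moves the barrier, counted from the reactant at its lowest located minimum, by 0.5 kcal/mol, which counts as about the same.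

Now the surroundings, with that same reference level in hand. Going from the gas phase to a conductor-like polarizable continuum model of acetonitrile at B3LYP-D3(BJ)/def2-SVP, in electronic energy, lowers the barrier, counted from the reactant at its lowest located minimum, by 1.9 kcal/mol. Beside it on the board, going from the gas phase to the SMD (solvation model based on density) continuum model of acetonitrile at B3LYP-D3(BJ)/def2-SVP, in electronic energy, lowers the barrier, counted from the reactant at its lowest located minimum, by 1.4 kcal/mol. We turn to the other solvent. Going from the gas phase to a conductor-like polarizable continuum model of toluene at B3LYP-D3(BJ)/def2-SVP, in electronic energy, moves the barrier, counted from the reactant at its lowest located minimum, by 0.9 kcal/mol, which counts as about the same. Its second model completes the set: going from the gas phase to the SMD (solvation model based on density) continuum model of toluene at B3LYP-D3(BJ)/def2-SVP, in electronic energy, moves the barrier, counted from the reactant at its lowest located minimum, by 0.2 kcal/mol, which counts as about the same.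

That leaves the far end of the path, where the silyl group rests on C8. The step carries a 6.7 kcal/mol reaction energy in electronic energy between the minima at the two ends of the path at B3LYP-D3(BJ)/def2-SVP in the gas phase. It also carries a 4.6 kcal/mol reaction energy in electronic energy between the minima at the two ends of the path at ωB97M-V/def2-TZVP//B3LYP-D3(BJ)/def2-SVP in the gas phase.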